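The bonds to be made and broken carry their atom labels in the reaction as drawn, `C[C-:2](N)/[NH+:9]=[CH:7]/N.[CH4:3]>>C[C:2](N)([NH:9][CH2:7]N)[CH3:3]`. A carbon-carbon bond forms, a carbon-hydrogen bond forms, a carbon-hydrogen bond breaks and a carbon-nitrogen double bond becomes a single bond: this pattern the step shares with the other members of its class, steps that start from two molecules, all from a public data set, all recomputed at one level. Of a structure only the changing bonds, and which of them have an atom in common, decide on membership; 10 non-hydrogen atoms is the largest member's size.

One molecule, `C[C-:2](N)/[NH+:9]=[CH:7]/N`, is an open chain of heavy atoms, branched at C2, with formal charges on two neighbouring atoms: C2 carries the negative charge and N9 the positive one. C2 bears a methyl group, an amino group and N9. N9 bears one hydrogen and a double bond to C7, and C7 bears one hydrogen and an amino group of its own. The other molecule, `[CH4:3]`, is methane, with C3 as its carbon and H3 as one of its four hydrogens. Two bonds form: C2-C3 joins the negatively charged carbon to the carbon of methane, and C7-H3 places H3 on the carbon of the double bond. C3-H3 breaks, and C7-N9 drops to a single bond. At the saddle point the reacting atoms C2, C3, H3, C7 and N9 form a ring of five atoms. In the product, `C[C:2]([CH3:3])(N)[NH:9][CH2:7]N`, C2 bears two methyl groups besides its amino group and N9, C7 bears two hydrogens besides its amino group and N9, and every atom is formally neutral.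

In this class two molecules meet at the saddle point; its barriers here are measured from the separated molecules, at B3LYP-D3(BJ)/def2-SVP, on that level's own geometries and harmonic frequencies, each gas ideal at 1 atm, 298.15 K. A free energy of activation holds more than the electronic barrier: the changes in zero-point energy and thermal enthalpy, and the entropy change times minus the temperature. The electronic barrier of this step, 29.0 kcal/mol, becomes 36.7 kcal/mol in free energy: the correction amounts to +7.7 kcal/mol. Two molecules become one unit at the saddle point, so free motion turns into vibration: the entropy term alone comes to +9.7 kcal/mol. 64 steps counted for the class: a median correction of +9.7 kcal/mol, four in five between +8.0 kcal/mol and +11.4 kcal/mol; this step's correction lies under that range. With only the electronic barrier of a further step in hand: add 9.7 kcal/mol, keep 1.7 kcal/mol as margin; at least four of five counted steps lay inside. 29.0 kcal/mol plus 9.7 kcal/mol makes 38.7 kcal/mol; computed: 36.7 kcal/mol; the gap, 2.0 kcal/mol, lies outside the margin.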